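Exam question: which bonds change in the step `Brc1ccc(S[C:2]([O:6][CH2:1][CH:3]=[CH2:4])=[S:7])cc1>>Brc1ccc(S[C:2](=[O:6])[S:7][CH2:4][CH:3]=[CH2:1])cc1`, and what stands at its reacting atoms?

In the reactant `[CH2:4]=[CH:3][CH2:1][O:6][C:2](=[S:7])Sc1ccc(Br)cc1`, C2 carries three heteroatoms: S7 by a double bond, O6 by a single bond, and a further sulfur that bears a benzene ring with bromine para to that sulfur. O6 carries the allyl group, in which C1 is bound to O6, C3 bears one hydrogen, and C4 is the end of the C3-C4 double bond. Each of C1 and C4 carries two hydrogens and no further group. The step drawn here, read from left to right, is a [3,3] rearrangement of an O-allylic thiono compound to the S-allylic thiolo compound, drawn as one step. The product is `[CH2:1]=[CH:3][CH2:4][S:7][C:2](=[O:6])Sc1ccc(Br)cc1`, in which C2 is a carbonyl carbon with O6 as its oxygen. S7-C4 forms and O6-C1 breaks. C2-O6 rises to a double bond, and S7-C2 drops to a single bond. In the allyl unit, C1-C3 rises to a double bond, and C3-C4 drops to a single bond. The barriers told here are electronic energies, all at B3LYP-D3(BJ)/def2-SVP; the zero of every barrier is the reactant at its lowest located minimum; the structures are the gas-phase ones throughout, and a solvent model is laid on them in single-point calculations. From the gas phase to a conductor-like polarizable continuum model of toluene this step's barrier goes from 26.4 kcal/mol to 25.1 kcal/mol; the shift with the change of medium is -1.3 kcal/mol. Taking the 367 counted steps of the class together, this change of medium moves the barrier by -0.9 kcal/mol in the median; -1.3 kcal/mol to -0.3 kcal/mol covers eight of ten steps; this step is one of the counted; it lies at the lower edge of that span. Turning to a further step of this class, take 0.9 kcal/mol off its barrier in the gas phase to estimate the one in the conductor-like model of toluene, plus or minus 0.6 kcal/mol, the farthest that the span runs from its median; the margin tells how well the one medium's barrier can stand in for the other's, nothing on the continuum model's accuracy; more than half of the median shift is margin here (0.6 kcal/mol of 0.9 kcal/mol): the direction carries to a further step, the size much less so. On the present step 26.4 kcal/mol less 0.9 kcal/mol comes out at 25.5 kcal/mol, while the conductor-like model of toluene gives 25.1 kcal/mol, a distance of 0.4 kcal/mol, inside the margin; the barrier in the gas phase, left as it is, lies 1.3 kcal/mol from the value computed in the conductor-like model of toluene.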